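`CC(=O)/[CH:5]=[N+:1](/C)[CH2-:9].FC(F)(F)[CH:2]=[CH2:8]`

Look for the bonds to be made, C5-C8 and C9-C2, in this reaction: `CC(=O)/[CH:5]=[N+:1](/C)[CH2-:9].FC(F)(F)[CH:2]=[CH2:8]>>CC(=O)[C@H:5]1[N:1](C)[CH2:9][C@@H:2](C(F)(F)F)[CH2:8]1`.

The step drawn here, read from left to right, is a 1,3-dipolar cycloaddition of an azomethine ylide to an alkene.

What stands on the left? The first molecule is the ylide, a chain of C5, N1 and C9, with a double bond between C5 and N1, a formal plus charge on N1 and a formal minus charge on C9, which is a methylene end. N1 also carries a methyl group, and C5 carries one hydrogen and an acetyl group. The second molecule is an alkene: C2 bears a trifluoromethyl group and one hydrogen, and C8 is its methylene end. What stands on the right? One neutral molecule, built on a saturated ring of five atoms, four carbons and one nitrogen. Which new bonds close it? C5-C8 forms, joining the carbon with the acetyl group to the alkene's methylene end, and C9-C2 forms, joining the ylide's methylene end to the carbon with the trifluoromethyl group. And what is gone? C8-C2 drops to a single bond, and N1 gives up its double bond to C5 along with the formal charges. In the product, C5 and C2 are each drawn with a defined configuration.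

Reaction energies are differences between the separate, relaxed molecules of the two sides; one set of geometries, optimised at B3LYP-D3(BJ)/def2-SVP, serves both levels; the comparison is of electronic energies in the gas phase. This step's reaction energy is -44.9 kcal/mol at B3LYP/def2-SVP and -53.2 kcal/mol at B3LYP-D3(BJ)/def2-SVP: the reaction energy shifts by -8.3 kcal/mol. Within the class, over 449 counted steps, the shift has its median at -8.0 kcal/mol; -9.3 kcal/mol to -6.5 kcal/mol holds eight of ten; this step, one of those counted, lies inside that span. With a further step of this class in hand, the estimate of the reaction energy at B3LYP-D3(BJ)/def2-SVP is the value at B3LYP/def2-SVP less 8.0 kcal/mol, give or take 1.5 kcal/mol, that span's farthest reach from its median; that margin is on the change of level alone. Worked on this step, -44.9 kcal/mol less 8.0 kcal/mol makes -52.9 kcal/mol, against -53.2 kcal/mol at B3LYP-D3(BJ)/def2-SVP; the two values lie 0.3 kcal/mol apart, inside the margin.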